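Put `C=[N+]=[N-]` and `C=C(C)C1CC1` together, and which carbon of the alkene ends up bonded to nitrogen? Let us read the partners before anything else. Labelled, the first partner is `[CH2:7]=[N+:2]=[N-:5]`. Its chain runs from the carbon C7 through the central nitrogen N2, which bears the formal positive charge, to the terminal nitrogen N5, which bears the formal negative charge. You therefore have two reactive ends, one carbon and one nitrogen. The second partner, labelled, is `C[C:9](C1CC1)=[CH2:4]`. Its double bond joins C4, a bare methylene end, to C9, which carries the methyl group and the cyclopropyl ring.

Now, how can the ends meet? There are two ways, and you can write both down. In the substituted carbon at nitrogen path, `[CH2:7]=[N+:2]=[N-:5].C[C:9](C1CC1)=[CH2:4]>>C[C@:9]1(C2CC2)[N:5]=[N:2][CH2:7][CH2:4]1`, the new bonds are C7-C4 and N5-C9, and the product is `C[C@@]1(C2CC2)CCN=N1`. In the substituted carbon at carbon path, `[CH2:7]=[N+:2]=[N-:5].C[C:9](C1CC1)=[CH2:4]>>C[C@@:9]1(C2CC2)[CH2:7][N:2]=[N:5][CH2:4]1`, the new bonds are C7-C9 and N5-C4, and the product is `C[C:9]1(C2CC2)[CH2:7][N:2]=[N:5][CH2:4]1`. Each way two bonds form and a five-membered ring closes. Each way C7-N2 drops to a single bond, and C4-C9 drops to a single bond as well. What is open? How high is each barrier, and what separates the two transition states?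

Follow the substituted carbon at nitrogen path to its saddle point, where the reacting atoms form a ring of five atoms. The optimised structure has C7-C4 at 2.24 Å and N5-C9 at 2.33 Å at the transition state of the substituted carbon at nitrogen path. Now the rival path, where the reacting atoms again form a ring of five atoms. Its optimised structure has C7-C9 at 2.23 Å and N5-C4 at 2.28 Å at the transition state of the substituted carbon at carbon path.

How high are these two saddle points? Before the energies, a word on what they mean: what follows is electronic energy at ωB97M-V/def2-TZVP on geometries from B3LYP-D3(BJ)/def2-SVP in the gas phase wherever nothing else is named, with each barrier counted from the separated molecules. Here are the two barriers: going from the substituted carbon at carbon path to the substituted carbon at nitrogen path lowers the barrier in electronic energy above the separated molecules at ωB97M-V/def2-TZVP//B3LYP-D3(BJ)/def2-SVP in the gas phase by 1.8 kcal/mol, from 19.4 kcal/mol to 17.6 kcal/mol. Of the two orientations, then, the substituted carbon at nitrogen path is favoured over the substituted carbon at carbon path, of the paths computed. And the products, measured against the starting molecules? The reaction energy in electronic energy between the separate, relaxed molecules of the two sides at ωB97M-V/def2-TZVP//B3LYP-D3(BJ)/def2-SVP in the gas phase on the substituted carbon at carbon path, -36.7 kcal/mol, is higher than that on the substituted carbon at nitrogen path, -40.3 kcal/mol.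

Now set the transition states side by side. For what comes next, bond orders are Wiberg bond orders in the IAO basis and charges are IAO charges, at B3LYP-D3(BJ)/def2-SVP. Where do they stand along the reaction? The transition state is early in both paths. And how do the two new bonds compare on the substituted carbon at carbon path? C7-C9 and N5-C4 are about equally far along at the transition state of the substituted carbon at carbon path.

What about the charges? Start with the carbon of the first partner: the charge on C7 at the transition state of the substituted carbon at carbon path, -0.29 e, and that at the transition state of the substituted carbon at nitrogen path, -0.28 e, are about the same. Next comes the terminal nitrogen: the charge on N5 at the transition state of the substituted carbon at nitrogen path, -0.12 e, is more negative than that at the transition state of the substituted carbon at carbon path, -0.09 e. Then turn to the alkene carbons. One saddle point has C4 with a charge of -0.31 e at the transition state of the substituted carbon at nitrogen path and C9 with a charge of 0.01 e. The other has C4 with a charge of -0.33 e at the transition state of the substituted carbon at carbon path and C9 with a charge of 0.02 e.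

You can close by setting the barriers side by side at the level of the geometries: the barrier in electronic energy above the separated molecules at B3LYP-D3(BJ)/def2-SVP in the gas phase on the substituted carbon at carbon path, 15.7 kcal/mol, is higher than that on the substituted carbon at nitrogen path, 13.6 kcal/mol.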